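What has to happen in `C[Si](C)(C)[C:2]1=[CH:7][CH2:1]C[CH2:8]1>>C[Si](C)(C)[C:2]1=[CH:8]C[CH:1]=[CH:7]1.[H][H]`, and how high is the barrier for it?

Begin with the bonds that have to be made and broken. H1-H8 forms, H1-C1 breaks and C8-H8 breaks. That makes two bonds lost and one new bond gained, and the new one joins two hydrogens that start on different carbons.

Now read the reactant, `C[Si](C)(C)[C:2]1=[CH:7][CH2:1]C[CH2:8]1`, atom by atom. It holds a ring of five carbons. C2 carries the trimethylsilyl group and shares the ring double bond with C7. From C7 the ring runs on to C1, then to an unlabelled methylene, then to C8, and C8 is bonded back to C2. So C1 and C8 are both methylene carbons, each with two hydrogens, and the unlabelled methylene stands between them. That middle carbon keeps both of its hydrogens and appears in no bond change.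

C1 gives up H1 and C8 gives up H8, which leaves each of them with one hydrogen. Each of those carbons now has a bond to offer inside the ring, and the double bonds of the ring shift to take this up. C1-C7 rises to a double bond. C2-C8 rises to a double bond. C7-C2 drops to a single bond. The ring product, `C[Si](C)(C)[C:2]1=[CH:8]C[CH:1]=[CH:7]1`, is a cyclopentadiene: its two double bonds stand on either side of C7-C2. The second product, `[H][H]`, is the hydrogen molecule made of H1 and H8.

Two labelled ring atoms keep their hydrogen count: C2 holds none in either structure and C7 holds one in both. The bond from C2 to silicon stays in place, so the trimethylsilyl group ends on the same carbon where it began. All six bond changes belong to one step, and they run through one saddle point. What remains to ask is what it costs to reach that saddle point.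

Each number in a solvent rests on single points at the gas-phase geometries, in electronic energy at B3LYP-D3(BJ)/def2-SVP, and is set against the gas phase; the barrier is counted from the minimum at the reactant end of the path; up to 0.5 kcal/mol counts as about the same. For this saddle point the calculation gives a barrier of 60.5 kcal/mol in the gas phase. In acetonitrile the conductor-like model lowers the barrier by 0.8 kcal/mol and SMD lowers it by 0.5 kcal/mol: the second counts as about the same as in the gas phase. In toluene the conductor-like model lowers the barrier by 0.4 kcal/mol and SMD lowers it by 0.1 kcal/mol: both count as about the same as in the gas phase. Acetonitrile and toluene leave the barrier about where the other does, 0.4 kcal/mol apart, both in the conductor-like model. Charges are IAO charges. The named atoms are the ring carbons C1, C2, C7 and C8 with the hydrogens H1 and H8, and at them H1-H8 forms, H1-C1 and C8-H8 break, C1-C7 and C2-C8 rise to double bonds, and C7-C2 drops to a single bond. The named atoms bear 0.34 e less charge, whatever its sign, at the transition state than at the reactant end of the path. Take 100 steps computed alike whose named atoms bear over 0.10 e less charge, signs aside, at the transition state: acetonitrile in the conductor-like model lowers the barrier in 31 of them, leaves it about the same in 36 and raises it in 33; this step is among the 31 with the lower barrier; in SMD acetonitrile leaves this step's barrier about the same.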